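Can you walk me through this step, from what has to change to how high the climb is: `N#C[C:9]1(C#N)[CH2:5][N:1]1c1ccc(-c2ccccc2F)cc1>>N#C[C-:9](C#N)[N+:1](c1ccc(-c2ccccc2F)cc1)=[CH2:5]`?

Start with the bonds. C9-C5 breaks, and no new bond forms. N1-C5 rises to a double bond. As drawn, from left to right, this step is a ring opening of an aziridine to an azomethine ylide.

Now look at what surrounds those atoms. The reactant holds a three-membered ring. C9 carries two cyano groups, and C5 is a methylene end with two hydrogens. N1 bears a benzene ring, which is linked at its opposite position to a second benzene ring with a fluorine right beside the link. C9 and N1 stay bonded on both sides of the arrow, and both cyano groups stay on C9. The drawn product has no three-membered ring, with a formal plus on N1 and a formal minus on C9.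

That leaves several open questions. How long is C9-C5 at the transition state? How far has the breaking bond come there, and what has become of N1-C5? Where does the transition state lie between the two ends? Does negative charge gather on C9 on the way? How high is the barrier, and where does the step end?

Take the length. The optimised structures have C9-C5 at 1.52 Å at the reactant end of the path and C9-C5 at 2.00 Å at the transition state.

A distance alone tells only part of the story, so we need a second yardstick. Charges are IAO charges and bond orders are Wiberg bond orders in the IAO basis, at B3LYP-D3(BJ)/def2-SVP. The calculation has C9-C5 with a bond order of 0.51 at the transition state and N1-C5 with a bond order of 1.23. For the breaking bond, C9-C5 has covered 58% of the way to its product bond order.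

Where on the path does this point lie? This is a central transition state. Is there any further stop along the way? The path has a single stage.

What about the formal minus that the product drawing puts on C9? The calculation places a charge of 0.05 e on C9 at the reactant end of the path and a charge of -0.04 e on C9 at the transition state. The methylene end stands beside them with a charge of -0.12 e on C5 at the reactant end of the path and a charge of -0.10 e on C5 at the transition state.

Now for the energy. What follows is electronic energy at PBE0-D3(BJ)/def2-SVP on geometries from B3LYP-D3(BJ)/def2-SVP in the gas phase wherever nothing else is named, with each barrier counted from the reactant at its lowest located minimum. How high is the barrier, then, and how does it look across several methods? The barrier in electronic energy above the reactant at its lowest located minimum in the gas phase, always with the saddle point and the minima on both sides as optimised at B3LYP-D3(BJ)/def2-SVP, comes to 24.3 kcal/mol at B3LYP-D3(BJ)/def2-SVP, 32.3 kcal/mol at M06-2X/6-311+G(d,p), 28.8 kcal/mol at PBE0-D3(BJ)/def2-TZVP, 30.1 kcal/mol at ωB97X-D/def2-SVP and 27.9 kcal/mol at PBE0-D3(BJ)/def2-SVP.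

What happens once the molecule sits in a continuum? Going from the gas phase to a conductor-like polarizable continuum model of acetonitrile at B3LYP-D3(BJ)/def2-SVP, in electronic energy, lowers the barrier, counted from the reactant at its lowest located minimum, by 2.0 kcal/mol. Going from the gas phase to a conductor-like polarizable continuum model of toluene at B3LYP-D3(BJ)/def2-SVP, in electronic energy, moves the barrier, counted from the reactant at its lowest located minimum, by 0.9 kcal/mol, which counts as about the same.

That leaves the far side of the arrow, with the ring gone and both formal charges in place. The step ends with a reaction energy of 3.3 kcal/mol in electronic energy between the separate, relaxed molecules of the two sides at PBE0-D3(BJ)/def2-SVP//B3LYP-D3(BJ)/def2-SVP in the gas phase.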